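Reaction as drawn: `c12[c:3]c(c(cc1[C@]1(N(C)C(N2C[CH:9]=[CH2:7])=O)C(=O)NC(=O)N1)Cl)C>>[c:3]12[CH2:7][CH:9]CN3C(=O)N([C@]4(C(=O)NC(=O)N4)c(cc(c1C)Cl)c32)C`.

C3 is the aryl carbon with the open valence. One neighbour on the ring bears the methyl group, with the chlorine on the next carbon round. The other neighbour bears the ring nitrogen, and that nitrogen carries a carbonyl group and the allyl group. In the allyl group a methylene links the nitrogen to C9, and C9 is double-bonded to the terminal carbon C7, which has two hydrogens and no other substituent.

Comparing the two sides: one bond forms, C7-C3, and nothing breaks. C7-C9 falls to a single bond, and in the product the open valence sits on C9.

The step is a closure of a six-membered ring by an aryl radical at an allyl group.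

Two questions about the geometry of the saddle point. How far apart are C7 and C3 there? And how much has C7-C9 stretched?

The optimised structure shows a C7-C3 distance of 2.32 Å at the saddle point, alongside a C7-C9 distance of 1.35 Å at the saddle point. For comparison, the reactant shows C7-C9 of length 1.32 Å at the reactant end. On the other side stand a C7-C3 distance of 1.51 Å in the path's last minimum and a C7-C9 distance of 1.48 Å at the product end of the path.

Now the energies: how high is the climb, and where does the step finish? For these numbers, energies are gas-phase free energy (low modes after Grimme, at 298 K and 1 atm), measured from the starting minimum. Structures and energies were taken from the neural network potential OrbMol v2.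

The ring closure has a barrier that comes to 5.9 kcal/mol. The balance of the step is a reaction energy that comes to -35.7 kcal/mol from start to end of the path. A single starting conformer lies behind the barrier. The potential approximates ωB97M-V with def2-TZVPD.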